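`C[C:3](=[CH2:9])[NH:2]/[C:8](C)=[N:1]\[H]`

Start with the ring of atoms in which the bonds change, and trace it with me. At the saddle point the reacting atoms form a ring of six: H1, N1, C8, N2, C3 and C9. Here is the whole step with its labels: `C[C:3](=[CH2:9])[NH:2]/[C:8](C)=[N:1]\[H]>>C[C:8]#[N:1].C[C:3]([CH3:9])=[NH:2]`.

What does the reactant `[H]/[N:1]=[C:8](/C)[NH:2][C:3](=[CH2:9])C` offer? N1 carries H1 and is doubly bonded to C8. C8 is singly bonded to N2, N2 to C3, and C3 is doubly bonded to the methylene end C9. Now go round the ring. The bond C9-H1 forms. The bond N1-H1 breaks. The bond N2-C8 breaks, so the molecule comes apart into two fragments. What is left on each side? On one side C8-N1 rises from a double to a triple bond, and you hold `CC#N`. On the other side N2-C3 rises to a double bond and C3-C9 drops to a single bond, and you hold `CC(C)=N`. Count them: three drawn bonds change order, one forms, two break.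

You now need energies, and with them a convention: barriers are counted from the minimum at the reactant end of the path; unless something else is named they are given in electronic energy, in the gas phase, at B3LYP-D3(BJ)/def2-SVP. The geometries of the saddle point and of the minima on both sides come from that level, and every other level is a single point on those geometries.

Two questions are open. How high is the climb at each level? And by how much does the number move when you change the level?

Take the climb as the opening matter: on the geometries optimised at B3LYP-D3(BJ)/def2-SVP, the saddle point's and those of the minima on both sides, the barrier in electronic energy above the minimum at the reactant end of the path in the gas phase comes to 44.6 kcal/mol at B3LYP-D3(BJ)/def2-SVP, 45.6 kcal/mol at B3LYP/def2-SVP, 46.2 kcal/mol at M06-2X/def2-TZVP and 46.5 kcal/mol at ωB97M-V/def2-TZVP.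

Does the step end above or below its start? The calculation gives a reaction energy of 3.4 kcal/mol in electronic energy between the minima at the two ends of the path at B3LYP-D3(BJ)/def2-SVP in the gas phase. Next you find a reaction energy of 2.5 kcal/mol in electronic energy between the minima at the two ends of the path at B3LYP/def2-SVP//B3LYP-D3(BJ)/def2-SVP in the gas phase. Then comes a reaction energy of -0.1 kcal/mol in electronic energy between the minima at the two ends of the path at M06-2X/def2-TZVP//B3LYP-D3(BJ)/def2-SVP in the gas phase. The fourth level gives a reaction energy of -0.8 kcal/mol in electronic energy between the minima at the two ends of the path at ωB97M-V/def2-TZVP//B3LYP-D3(BJ)/def2-SVP in the gas phase.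

Now the shifts of the barrier, in the same order of levels. Set against B3LYP-D3(BJ)/def2-SVP, B3LYP/def2-SVP//B3LYP-D3(BJ)/def2-SVP moves the barrier, counted from the minimum at the reactant end of the path, by 0.9 kcal/mol, which counts as about the same, both in electronic energy in the gas phase. Set against B3LYP-D3(BJ)/def2-SVP, M06-2X/def2-TZVP//B3LYP-D3(BJ)/def2-SVP raises the barrier, counted from the minimum at the reactant end of the path, by 1.6 kcal/mol, both in electronic energy in the gas phase. Set against B3LYP-D3(BJ)/def2-SVP, ωB97M-V/def2-TZVP//B3LYP-D3(BJ)/def2-SVP raises the barrier, counted from the minimum at the reactant end of the path, by 1.8 kcal/mol, both in electronic energy in the gas phase.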